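Exam question: for the step `CC[C:9](C1CC1)=[O+:7][BH-:5](C)C>>CC[C@@H:9](C1CC1)[O:7][B:5](C)C`, how high is the barrier, and by how much does that number differ from one level of theory to another?

In this step H5-C9 forms and B5-H5 breaks. In the reactant, H5 is bonded to B5, which also carries two methyl groups and a formal negative charge. B5 is bonded to O7, which carries a formal positive charge. O7 is drawn with a double bond to C9, and C9 also bears an ethyl group and a cyclopropyl ring. In the product, the former H5 is bonded to C9, and C9-O7 drops to a single bond. Both formal charges are gone from the drawing, and B5 is left with its two methyl groups and O7. C9 now bears four different groups: the hydrogen, the oxygen, the ethyl group and the cyclopropyl ring. The step drawn here, read from left to right, is a hydride shift from boron to carbon in the Lewis adduct of a borane and a carbonyl compound.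

The saddle point and the minima on both sides were optimised at B3LYP-D3(BJ)/def2-SVP, and every other level is a single point on those geometries. How high does the saddle point stand above the reactant? What does each of the other levels give for it? How far does each of those numbers stand from the one at the level of the geometries?

For all the energies that come, the level is B3LYP-D3(BJ)/def2-SVP in the gas phase and the energies are given in electronic energy, unless something else is named; a barrier is counted from the reactant at its lowest located minimum. The calculation finds for the climb to the saddle point a 14.4 kcal/mol barrier in electronic energy above the reactant at its lowest located minimum at B3LYP-D3(BJ)/def2-SVP in the gas phase. Beside it stands a 16.1 kcal/mol barrier in electronic energy above the reactant at its lowest located minimum at B3LYP/def2-SVP//B3LYP-D3(BJ)/def2-SVP in the gas phase. Next comes a 14.3 kcal/mol barrier in electronic energy above the reactant at its lowest located minimum at ωB97X-D/def2-SVP//B3LYP-D3(BJ)/def2-SVP in the gas phase. Then comes a 14.0 kcal/mol barrier in electronic energy above the reactant at its lowest located minimum at ωB97X-D/def2-TZVP//B3LYP-D3(BJ)/def2-SVP in the gas phase.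

Now the two ends of the step, the reactant `CCC(=[O+][BH-](C)C)C1CC1` and the product `CC[C@H](OB(C)C)C1CC1`. Between them the calculation places a reaction energy of -36.8 kcal/mol in electronic energy between the separate, relaxed molecules of the two sides at B3LYP-D3(BJ)/def2-SVP in the gas phase. Beside it stands a reaction energy of -36.9 kcal/mol in electronic energy between the separate, relaxed molecules of the two sides at B3LYP/def2-SVP//B3LYP-D3(BJ)/def2-SVP in the gas phase. Next comes a reaction energy of -39.0 kcal/mol in electronic energy between the separate, relaxed molecules of the two sides at ωB97X-D/def2-SVP//B3LYP-D3(BJ)/def2-SVP in the gas phase. Then comes a reaction energy of -37.9 kcal/mol in electronic energy between the separate, relaxed molecules of the two sides at ωB97X-D/def2-TZVP//B3LYP-D3(BJ)/def2-SVP in the gas phase.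

What remains is the size of each shift in the barrier, taken in the same order. At B3LYP-D3(BJ)/def2-SVP, in electronic energy, the D3(BJ) dispersion term lowers the barrier, counted from the reactant at its lowest located minimum, by 1.6 kcal/mol. Next, set against B3LYP-D3(BJ)/def2-SVP, ωB97X-D/def2-SVP//B3LYP-D3(BJ)/def2-SVP moves the barrier, counted from the reactant at its lowest located minimum, by 0.2 kcal/mol, which counts as about the same, both in electronic energy in the gas phase. Finally, set against B3LYP-D3(BJ)/def2-SVP, ωB97X-D/def2-TZVP//B3LYP-D3(BJ)/def2-SVP moves the barrier, counted from the reactant at its lowest located minimum, by 0.4 kcal/mol, which counts as about the same, both in electronic energy in the gas phase.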